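`CC[C:5]1=[CH:2][C@@:1](C)([C:3](=O)OC)[CH:4]=[CH:6]1`

In the drawn reactant the five-membered ring holds one saturated carbon, C1, which carries a methyl group and, through the carbonyl carbon C3, the ester group. On either side of C1 stand the ring carbons C2 and C4, each with one hydrogen; C2 is double-bonded to C5, which bears the ethyl group, and C4 is double-bonded to C6. The reaction as drawn is `CC[C:5]1=[CH:2][C@@:1](C)([C:3](=O)OC)[CH:4]=[CH:6]1>>CC[C:5]1=[CH:6][C@H:4]([C:3](=O)OC)[C:1](C)=[CH:2]1`. As drawn, from left to right, this step is a [1,5]-sigmatropic shift of an acyl group around a cyclopentadiene ring. The C3-C1 bond breaks and the C3-C4 bond forms, so the ester group comes to stand on C4 beside its hydrogen, while C1 keeps its methyl group. In the drawing of the product C1 is double-bonded to C2, C5 is double-bonded to C6, and C4 is the saturated ring carbon.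

From these structures the forecaster reasoned that C3 would leave C1 and arrive at C4 in a single concerted event. It pictured a bridged transition state with C3 over the edge between C1 and C4. No intermediate or shoulder should appear along the way. The two bonds should change together in that event. A nearly thermoneutral profile should place the transition state roughly midway, with C3 about equidistant from C1 and C4. The forecaster argued that the electron-poor carbonyl carbon of the ester group would lower the barrier relative to a plain alkyl migrant. The forecaster inferred a value for the barrier from this picture.

Energies are given in electronic energy at B3LYP-D3(BJ)/def2-SVP in the gas phase and a barrier is counted from the minimum at the reactant end of the path, unless something else is named. The charges are IAO charges and the bond orders are of Wiberg's kind, in the IAO basis. The atom to watch on the path is C3, with its bonds C3-C4 and C3-C1, and at 3% of the stretch of the path in which the bonds change, the electronic energy at B3LYP-D3(BJ)/def2-SVP in the gas phase is 7.6 kcal/mol above the minimum at the reactant end of the path, with C3-C4 at 2.25 Å (bond order 0.06), C3-C1 at 1.57 Å (0.86). Back at C3, at 51% of that stretch the energy is 27.8 kcal/mol, with C3-C4 at 1.88 Å (bond order 0.43), C3-C1 at 1.89 Å (0.43). The path goes on beyond the point at 51% of that stretch: the energy there is still 31.5 kcal/mol above the minimum at the product end of the path. The calculation gives a -3.7 kcal/mol reaction energy at B3LYP-D3(BJ)/def2-SVP in the gas phase, in electronic energy, between the minima at the two ends of the path.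

Where does the transition state lie? 51% of the stretch of the path in which the bonds change lies before the transition state. The blind forecast that the transition state would be central holds: judged by how far the bond changes have come at the transition state, 49% on average (under 40% early, over 60% late), the transition state is central; the per cent of the stretch says where it lies on the way, which is another measure. Do the two bonds change together or one after the other? C3-C4 has made half of its change by 53% of the stretch of the path in which the bonds change, and C3-C1 has made half of its change by 49% of that stretch. The blind forecast that the two bonds would change together along the path is left without a verdict here. How many stages does the path pass through? The forecast that the path would run in one stage holds: along the path the bonds change in one stage. How high is the barrier? The calculation arrives at a 30.8 kcal/mol barrier at ωB97M-V/def2-TZVP//B3LYP-D3(BJ)/def2-SVP in the gas phase, in electronic energy, above the minimum at the reactant end of the path. Beside it stands a 27.8 kcal/mol barrier at B3LYP-D3(BJ)/def2-SVP in the gas phase, in electronic energy, above the minimum at the reactant end of the path. The blind forecast of 29.0 kcal/mol for the barrier in electronic energy above the minimum at the reactant end of the path at B3LYP-D3(BJ)/def2-SVP in the gas phase lies 1.2 kcal/mol over the calculated value and counts as a hit.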